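Question: which bonds change in the step `[CH2:8]=[CH:6]COc1c(cc(c[c:4]1)/N=C/c1ccc(cc1)/C=N/c1ccc(O)c(c1)C(=O)O)C(O)=O>>C(/c1ccc(cc1)/C=N/c1cc(C(O)=O)c2[c:4]([C@H:6](CO2)[CH2:8])c1)=N\c1ccc(c(C(O)=O)c1)O`, how long is the forming bond at the transition state, and how high does the barrier lie?

In the reactant, C4 is an aryl ring carbon bearing the unpaired electron. Its neighbour in the ring carries the ether oxygen of an allyl group, and the next ring carbon along carries a carboxylic acid group. C6 and C8 are the two alkene carbons of that allyl group, and C6 is joined to the methylene next to the oxygen. C6-C4 forms and C8-C6 drops to a single bond, which leaves the unpaired electron on C8. As drawn, the step is a five-membered ring closure by an aryl radical onto an allyl group.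

The forecaster reasoned that the aryl radical is very reactive because its unpaired electron sits in an in-plane orbital with strong s character. It reasoned that the new sigma bond is much stronger than the pi bond lost, so the transition state should be early. The forecaster thought the short tether should cost some energy, since the alkene must tilt towards the radical orbital. The forecaster inferred that the neighbouring acid would push the allyl chain towards C4. The forecaster judged that the remote imine system should have almost no effect on the barrier. The forecaster argued that freezing the rotations of the allyl chain would add to the free energy. The forecaster reasoned that an early transition state should keep the forming bond long, and that the ring constraint should change this little.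

Now the transition state. The computed structure has C6-C4 of length 2.33 Å at the saddle point. The forecast of 2.33 Å for C6-C4 is exactly the calculated value. The alkene carbons show C8-C6 measuring 1.32 Å at the path's reactant end, a C8-C6 distance of 1.34 Å in the transition state and a C8-C6 distance of 1.48 Å at the product end.

The measure is gas-phase free energy (Grimme's treatment of low modes, 298 K, 1 atm), from the path's first minimum. A neural network potential named OrbMol v2 supplied both energies and geometries. Turning to the climb, this step has a barrier of 2.5 kcal/mol. The blind guess of 5.5 kcal/mol for the barrier lies 3.0 kcal/mol over the calculated value. For the step as a whole, the computation gives a -34.5 kcal/mol reaction energy between the two end minima. The barrier comes from one initial conformer. The potential approximates ωB97M-V in def2-TZVPD.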